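Which bonds are made and broken, and between which labelled atoms, in `C[C:9](=O)[O:7]/[C:6](C)=[N:5]/c1cccc(F)c1>>C[C:9](=O)[N:5](c1cccc(F)c1)[C:6](C)=[O:7]`?

The step drawn here, read from left to right, is a Mumm rearrangement.

N5-C9 forms and O7-C9 breaks. One bond to C9 is made and one bond to C9 is lost, and the acyl carbon passes from oxygen to nitrogen within a single molecule.

What does the reactant carry at its reacting atoms? It is one neutral molecule, a chain that runs from C9 through O7 and C6 to N5. C9 bears a methyl group and a doubly bonded oxygen, and its single bond to O7 links this acetyl group to the rest. C6 bears a second methyl group, the single bond to O7 and the double bond to N5. N5 bears an aromatic ring, and the fluorine stands on the ring carbon meta to the carbon bonded to N5.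

What becomes of the two bonds at C6? C6-O7 rises to a double bond, and C6-N5 drops to a single bond. The methyl group on C6 stays in place.

Does any atom enter or leave? Nothing enters and nothing leaves: reactant and product are isomers.

What is new in the product, `C[C:9](=O)[N:5]([C:6](C)=[O:7])c1cccc(F)c1`? N5 now bears three single bonds, to the aromatic ring, to C6 and to C9, and so holds two acetyl groups. O7 is now a carbonyl oxygen, bonded to C6 alone.

Electronic energies in the gas phase, barriers from the reactant at its lowest located minimum; both levels on geometries from B3LYP-D3(BJ)/def2-SVP.

At B3LYP-D3(BJ)/def2-SVP this step's barrier is 17.8 kcal/mol, at ωB97M-V/def2-TZVP 20.7 kcal/mol: a move by +2.9 kcal/mol.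

Eight of ten of the 52 steps of its class computed alike show a move between +0.8 kcal/mol and +2.8 kcal/mol, with a median of +1.9 kcal/mol: this step lies over the upper end of that span.

For a next step of this class computed alike: add the class's median to the barrier at B3LYP-D3(BJ)/def2-SVP and allow for 1.1 kcal/mol: in eight of ten or more of these steps the sum lay that near the barrier at ωB97M-V/def2-TZVP.

For this step the sum is 19.7 kcal/mol and the barrier at ωB97M-V/def2-TZVP 20.7 kcal/mol: 1.0 kcal/mol apart, within the allowance; the allowance is the longer of the span's two sides, so a step beyond the span's nearer end can still lie within the allowance; without the median added the miss is 2.9 kcal/mol; this step is one of the 52 steps counted.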